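Notes to self on `[NH:10]=[CH2:3].[OH:4][CH:8]1[CH2:2][CH2:6]1>>[CH2:2]=[CH2:6].[NH2:10][CH2:3][CH:8]=[O:4]`. Start with what the drawing shows. `[OH:4][CH:8]1[CH2:2][CH2:6]1` is a three-membered carbon ring, C8, C2 and C6, and C8 carries the hydroxyl group, O4 with H4 on it. C2 and C6 are plain methylene carbons. The partner `[CH2:3]=[NH:10]` is as small as an imine gets: N10 bears one hydrogen, C3 is a methylene end, and a double bond joins them.

Now the bookkeeping toward `[CH2:2]=[CH2:6]` and `[NH2:10][CH2:3][CH:8]=[O:4]`. H4 changes owner: O4-H4 breaks and N10-H4 forms. C3 attaches to the carbinol carbon, a new bond C3-C8. C8 gives up both of its ring neighbours: C8-C2 breaks, C8-C6 breaks. The two methylene carbons leave as ethene, where C2-C6 rises to a double bond. On the fragment that stays, C8-O4 rises to a double bond, which makes the aldehyde, and C3-N10 drops to a single bond, which makes the amine. That is two bonds formed, three broken and three changed in order, all in the same step.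

The saddle point and the minima on both sides were optimised at B3LYP-D3(BJ)/def2-SVP; every other level is a single point on those geometries. Open questions for later: how high is the barrier at the geometry's own level? What does each other level say for the same saddle point? What does the reaction energy come to at each?

Convention for these notes: energies are given in electronic energy at B3LYP-D3(BJ)/def2-SVP in the gas phase, unless something else is named, and a barrier is counted from the separated molecules.

Barriers. The geometry's own level has a 39.7 kcal/mol barrier in electronic energy above the separated molecules at B3LYP-D3(BJ)/def2-SVP in the gas phase. The single point next in line yields a 44.4 kcal/mol barrier in electronic energy above the separated molecules at B3LYP/def2-SVP//B3LYP-D3(BJ)/def2-SVP in the gas phase. After that I have a 51.8 kcal/mol barrier in electronic energy above the separated molecules at M06-2X/def2-TZVP//B3LYP-D3(BJ)/def2-SVP in the gas phase. The fourth entry is a 53.1 kcal/mol barrier in electronic energy above the separated molecules at ωB97M-V/def2-TZVP//B3LYP-D3(BJ)/def2-SVP in the gas phase.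

Reaction energies, same order of levels. The calculation finds a reaction energy in electronic energy between the separate, relaxed molecules of the two sides at B3LYP-D3(BJ)/def2-SVP in the gas phase that comes to -17.8 kcal/mol. Next is a reaction energy in electronic energy between the separate, relaxed molecules of the two sides at B3LYP/def2-SVP//B3LYP-D3(BJ)/def2-SVP in the gas phase that comes to -17.6 kcal/mol. Then comes a reaction energy in electronic energy between the separate, relaxed molecules of the two sides at M06-2X/def2-TZVP//B3LYP-D3(BJ)/def2-SVP in the gas phase that comes to -12.4 kcal/mol. The remaining one is a reaction energy in electronic energy between the separate, relaxed molecules of the two sides at ωB97M-V/def2-TZVP//B3LYP-D3(BJ)/def2-SVP in the gas phase that comes to -15.0 kcal/mol.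

Shifts of the barrier against the geometry's own level, again in that order. Going from B3LYP-D3(BJ)/def2-SVP to B3LYP/def2-SVP//B3LYP-D3(BJ)/def2-SVP, in electronic energy in the gas phase, raises the barrier, counted from the separated molecules, by 4.8 kcal/mol. Going from B3LYP-D3(BJ)/def2-SVP to M06-2X/def2-TZVP//B3LYP-D3(BJ)/def2-SVP, in electronic energy in the gas phase, raises the barrier, counted from the separated molecules, by 12.2 kcal/mol. Going from B3LYP-D3(BJ)/def2-SVP to ωB97M-V/def2-TZVP//B3LYP-D3(BJ)/def2-SVP, in electronic energy in the gas phase, raises the barrier, counted from the separated molecules, by 13.4 kcal/mol.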